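How far along its path does the saddle point of this step lie, and where does that place it among the steps of its class?

The answer starts from the groups as drawn in `CO[C:6]1=[CH:8][C@@H:4]2[O:5][C:7](=O)[C@H:10]1[C:9](C)=[C:3]2OC>>CO[c:6]1[cH:8][cH:4][c:3](OC)[c:9](C)[cH:10]1.O=[C:7]=[O:5]`. Besides C7, C10 carries one hydrogen and has two ring neighbours: C6, which bears a methoxy group, and C9, which bears a methyl group. Besides O5, C4 carries one hydrogen and has two ring neighbours as well: C8, which bears one hydrogen, and C3, which bears the other methoxy group. C7 bears a carbonyl oxygen, and O5 is bonded to C4 and C7 and to nothing else.

The step drawn here, read from left to right, is a retro-Diels-Alder loss of carbon dioxide from the bicyclic adduct of a 2-pyrone and an alkyne.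

In the reactant, C4 and C10 are the two bridgeheads. Three bridges of two atoms run between them: C8 and C6, joined by a double bond; C3 and C9, also joined by a double bond; and O5 and C7, joined by a single bond. The carbocycle of the reactant is a six-membered ring with two double bonds.

Two bonds break in this step, C10-C7 and C4-O5. Each of them joins a bridgehead to the O5-C7 bridge. With both broken, that bridge leaves as `O=[C:7]=[O:5]`, in which O5-C7 rises to a double bond beside the carbonyl bond that C7 already had. The carbons C3, C4, C6, C8, C9 and C10 stay in their ring and become the benzene ring of `CO[c:6]1[cH:8][cH:4][c:3](OC)[c:9](C)[cH:10]1`. C10-C6, C10-C9, C8-C4 and C4-C3 each gain double-bond character, while C6-C8 and C9-C3, drawn double in the reactant, end as bonds of that benzene ring. No hydrogen moves in this step: C4 and C10 each keep theirs. The two methoxy groups stay on C3 and C6, and the methyl group stays on C9. In the product, C3 and C6 stand para to each other, and C9 stands between C3 and C10.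

How far a bond has come means the share that it has made of its change in Wiberg bond order between the path's two ends; energies are electronic, at B3LYP-D3(BJ)/def2-SVP, in the gas phase, counted from the minimum at the reactant end of the path. The step has a barrier of 13.0 kcal/mol and a reaction energy of -51.3 kcal/mol. The saddle point in numbers: C10-C7 1.69 Å (bond order 0.72) and C4-O5 1.95 Å (bond order 0.44). 36%: so far, on the mean, the two breaking bonds have come at the saddle point; over 372 steps of the class, computed alike, the median is 39%, and the middle eight tenths run from 36% to 41%: this step lies at the lower edge of that span, within a point of its end. Up to a reaction energy of -53.4 kcal/mol, their median, these steps make up the more downhill half, with saddle points at a median of 39%; the other half at 39%: within a point of each other: in this class the two halves do not part; this step is of the less downhill half. Beside two other classes computed alike, from the most downhill on, each with its median reaction energy and the median of how far the bonds have come at its saddle points: this step's own class, 372 steps: -53.4 kcal/mol, 39%; 71 steps of the kind a 1,3-dipolar cycloaddition of a diazo compound to a carbonyl group: -10.6 kcal/mol, 42%; 648 steps of the kind a [1,5]-sigmatropic hydrogen shift: -1.4 kcal/mol, 49%. Over the steps of this step's class the bond in C10-C7's place is the further along at the saddle point in 0 of every 100, the one in C4-O5's place in 83; in 17 the two are level or no call can be made; in this step C4-O5 is the further along. On a next step of this step's class allow for 3 points to either side of the class's median: eight of ten or more of its steps lie within that.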